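`C[O:7][C:9](=[O:6])[C:5](N)=[C:4](N)N`

The bond to form is C4-O7, in `C[O:7][C:9](=[O:6])[C:5](N)=[C:4](N)N>>C[O:7][C:4](N)(N)[C:5](N)=[C:9]=[O:6]`. The bond to break is C9-O7. This step is classed by the bonds that change in it: a carbon-oxygen bond forms, a carbon-oxygen bond breaks, a carbon-carbon single bond becomes a double bond and a carbon-carbon double bond becomes a single bond; the other members are steps that start from one molecule, taken from two public data sets and computed anew, that share this pattern. The class takes in which changing bonds share an atom and leaves out all else in a structure; in size the members go up to 10 non-hydrogen atoms.

The two molecules are isomers, and five labelled atoms take part: C4, C5, C9, O6 and O7. The starting molecule is a methyl ester built on an alkene. The ester carbon C9 carries the carbonyl oxygen O6 and the single-bonded oxygen O7, and O7 carries the methyl group. C9 is attached to C5, one carbon of the alkene. C5 bears one amino group, and C4, the other alkene carbon, bears two amino groups. No hydrogen stands on C4, C5 or C9, and in the reactant C4 has no bond to oxygen.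

The methoxy oxygen O7 is the atom that changes partner. C9-O7 breaks and C4-O7 forms. C5-C4 drops to a single bond and C9-C5 rises to a double bond. At the saddle point C4, C5, C9 and O7 form a four-membered ring, with O6 outside it. What is new in `C[O:7][C:4](N)(N)[C:5](N)=[C:9]=[O:6]` is the ketene unit at C9, which now bears only C5 and O6, each by a double bond, and a saturated C4 that holds the methoxy group beside its two amino groups.

The two barriers told here count from the minimum at the reactant end of the path; in this class one molecule passes through the saddle point; all at B3LYP-D3(BJ)/def2-SVP, geometries and harmonic frequencies too, as an ideal gas at 298.15 K and 1 atm. Zero-point energy, thermal enthalpy and entropy all change on the way up; the first two changes, and minus the temperature times the third, make the electronic barrier a free energy of activation. This step's barrier goes from 56.0 kcal/mol in electronic energy to 53.1 kcal/mol in free energy: by -2.9 kcal/mol. The entropy term alone comes to -0.3 kcal/mol: a single molecule keeps its translation and nearly all its rotation on the way to the saddle point. 284 steps of the class are counted: their median correction is -2.2 kcal/mol, and four of five run from -3.3 kcal/mol to -0.7 kcal/mol; this step's correction lies inside that range. An estimate for a further step of the class: its electronic barrier with 2.2 kcal/mol taken off, give or take 1.5 kcal/mol; at least four counted steps in five bear that out. Here: 53.8 kcal/mol with the median correction, 53.1 kcal/mol by the calculation: 0.7 kcal/mol apart, inside the margin.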